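`C/[CH:3]=[CH:2]/[CH:4]=[CH2:8].O=[N+]([O-])[C:7]#[C:9]C(F)(F)F>>C[C@H:3]1[CH:2]=[CH:4][CH2:8][C:9](C(F)(F)F)=[C:7]1[N+](=O)[O-]`

`CO/[CH:3]=[CH:2]/[CH:4]=[CH2:8].O=[N+]([O-])[C:7]#[C:9]C(F)(F)F>>CO[C@@H:3]1[CH:2]=[CH:4][CH2:8][C:9](C(F)(F)F)=[C:7]1[N+](=O)[O-]`

The two reactions drawn here belong to one class: read from left to right, each is a Diels-Alder reaction with an alkyne as the dienophile.

What stays the same in both: the alkyne and the four carbons of the diene. The alkyne has its triple bond at C9-C7, with a nitro group on C7 and a trifluoromethyl group on C9. The diene chain runs C3, C2, C4, C8, drawn with double bonds at C2-C3 and C8-C4, and C8 is a methylene end. In the methyl member and the methoxy member alike, two bonds form, C8-C9 and C3-C7, and no bond breaks as drawn. C2-C3 drops to a single bond, C8-C4 drops to a single bond, and C4-C2 rises to a double bond. C9-C7, triple in the alkyne, is drawn double in the product.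

The one group that changes is the one on C3: a methyl group in the methyl member, a methoxy group attached through its oxygen in the methoxy member. C3 is a reacting atom, which puts the group directly on a carbon that gains a bond, the new C3-C7 one. The products are six-membered carbon rings. C3 is a saturated ring carbon there, holding one hydrogen and the varied group, and it is bonded to C7 with its nitro group. C9, with its trifluoromethyl group, is bonded to C8, now a ring methylene.

One set of geometries, from B3LYP-D3(BJ)/def2-SVP, serves both levels; the kind of energy and the medium stay the same throughout: electronic energy, in the gas phase; no lower barrier is named where the two lie within 1.0 kcal/mol; both members' barriers are counted from the separated molecules.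

At M06-2X/def2-TZVP, the methyl member has a barrier of 5.5 kcal/mol and the methoxy member one of 3.7 kcal/mol: the methoxy member has the lower barrier, by 1.8 kcal/mol.

The methyl member comes to a barrier of 6.7 kcal/mol at ωB97M-V/def2-TZVP, the methoxy member to one of 4.8 kcal/mol; the methoxy member's is the lower by 1.9 kcal/mol.

Going from M06-2X/def2-TZVP to ωB97M-V/def2-TZVP, the barrier of the methyl member moves by +1.2 kcal/mol, that of the methoxy member by +1.1 kcal/mol; the gap, the methoxy member's barrier less the methyl member's, goes from -1.8 kcal/mol to -1.9 kcal/mol: a move of 0.1 kcal/mol.

Across 248 counted pairs of 278 reactions in this class, a barrier's move has a median size of 0.4 kcal/mol, a gap's move one of 0.2 kcal/mol, and eight of ten gaps move by no more than 0.4 kcal/mol; where the gap is called at M06-2X/def2-TZVP, in 150 pairs, the order holds at ωB97M-V/def2-TZVP in 142, turns in none and is too close to call in 8; the class's count takes in this pair too.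

Where a further pair of the class comes in, the gap at M06-2X/def2-TZVP stands for the gap at ωB97M-V/def2-TZVP, give or take 0.4 kcal/mol in eight cases of ten; a barrier by itself moves by 0.4 kcal/mol in the median, at least twice as far as a gap (0.2 kcal/mol); these numbers are on the change of level alone, not on how true either level is.

This pair's gap moves by 0.1 kcal/mol, within the allowance of 0.4 kcal/mol; the order of the two holds, with the methoxy member the lower at M06-2X/def2-TZVP as at ωB97M-V/def2-TZVP.

How often such an estimate holds was counted on some computed cases of the class; for further cases it may hold less often.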